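Start with the open-chain molecule `N[C:2](=[O:3])[C:7](O)=[CH2:5]`, every bond still as drawn. It is a short conjugated chain. O3 is double-bonded to C2, and C2 also carries the amino group. C2 is single-bonded to C7, which carries the hydroxyl group. C7 is double-bonded to C5, a terminal methylene carbon. The two ends of the chain are O3 and C5.

The product is `N[C:2]1=[C:7](O)[CH2:5][O:3]1`, a ring of four atoms: O3, C2, C7 and C5. To get there, C5-O3 forms, and that is the only new link between atoms. The other three bonds of the chain trade places in the drawing. C2-O3 drops to a single bond. C2-C7 rises to a double bond. C7-C5 drops to a single bond. No atom leaves and no hydrogen moves. The amino and hydroxyl groups stay on the carbons that carried them. The reacting atoms form a ring of four at the transition state as well.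

A chemist who wants to know whether this closure is worth thinking about has a few plain questions. How high is the barrier? Where on the way does the top lie? How close are C5 and O3 at different places along the route, and how much of a bond is there between them? Does the closure go through in one sweep or with a pause?

Two conventions are needed for the numbers. For the energies, unless something else is named, an energy here is an electronic energy at B3LYP-D3(BJ)/def2-SVP in the gas phase, and a barrier is counted from the minimum at the reactant end of the path. For the bonding, the bond orders are of Wiberg's kind, in the IAO basis.

On the question of a pause, the path has a single stage.

Now follow the path from the reactant end and keep an eye on the gap between the two chain ends. The calculation finds that at 6% of the stretch of the path in which the bonds change the electronic energy at B3LYP-D3(BJ)/def2-SVP in the gas phase is 41.5 kcal/mol above the minimum at the reactant end of the path, with C5-O3 at 2.19 Å (bond order 0.11).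

The next thing to look for is the top of the hill, and how the new bond stands there. According to the calculation, at 57% of that stretch the energy is 68.1 kcal/mol, with C5-O3 at 1.89 Å (bond order 0.59). As for its place among the bond changes, judged by how far the bond changes have come, the transition state is late.

The height itself is what decides the interest of this ring closure. The calculation gives a 68.1 kcal/mol barrier in electronic energy above the minimum at the reactant end of the path at B3LYP-D3(BJ)/def2-SVP in the gas phase. On the same geometries, the second method gives a 67.4 kcal/mol barrier in electronic energy above the minimum at the reactant end of the path at ωB97M-V/def2-TZVP//B3LYP-D3(BJ)/def2-SVP in the gas phase.

Beyond the top, the thing to watch is again the distance between O3 and the methylene carbon, along with the energy of the closing ring. On the product side the calculation finds that at 74% of the stretch of the path in which the bonds change the electronic energy at B3LYP-D3(BJ)/def2-SVP in the gas phase is 64.8 kcal/mol above the minimum at the reactant end of the path, with C5-O3 at 1.78 Å (bond order 0.76).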